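How high is the barrier when this amide turns about its carbon-nitrogen bond? Start with the drawing: `[c:4]1([NH:1][C:3]([C:6]2(CCCC2)NC(=O)Nc2ccc(cc2)Br)=[O:2])cnn(c1)C(C)C`. The labels are worth reading slowly. N1 carries H1, the pyrazole carbon C4 and the carbonyl carbon C3. C3 holds O2 and C6, and C6 is the quaternary carbon of the cyclopentane ring, which also bears a urea arm ending in a bromophenyl ring. An isopropyl group sits on a nitrogen of the pyrazole. The moving part is C3-N1. No bond forms or breaks: this is a turn around the bond from carbon to nitrogen of an N-aryl amide. The drawing serves both ends of the step. The side of O2 is held by C4 in the form it leaves and by H1 in the form it reaches. OrbMol v2 (a neural network potential) supplied coordinates and energies.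

The forecast was made blind: the forecaster had the drawing, the type of step and a note on the start, and no number. The forecaster took the start for the usual trans secondary amide, with the pyrazole far from the crowded quaternary carbon, and judged the end clearly less stable, as it put the ring beside that carbon and its urea arm, forced the ring to twist out of conjugation with the nitrogen, and perhaps lost a contact between H1 and the urea oxygen or nitrogen. The barrier, in the forecaster's thinking, came from losing donation of the nitrogen lone pair into the carbonyl. The electron-rich pyrazole seemed to compete only weakly for that pair, and whatever conjugation with the ring returned at the saddle looked like little help. The forecaster reasoned that the crowded acyl carbon strained the start and took a little off the climb, while the passage of the ring past the quaternary centre gave that back. At the saddle the forecaster pictured the nitrogen pyramidalising and C3-N1 losing its partial double character, stretching toward a single bond between a carbonyl carbon and an amine nitrogen.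

Now the calculation, energies before geometry. Barriers count from the first minimum, as gas-phase electronic energy. The computation gives a climb of 16.2 kcal/mol to the saddle point. The path was traced from one starting conformer. The guess for the barrier, 17.0 kcal/mol, ended up 0.8 kcal/mol too high. The step ends 4.5 kcal/mol above its start, which leaves a barrier of 11.7 kcal/mol for the way back. The guess for end minus start, 5.0 kcal/mol, proved 0.5 kcal/mol too high. OrbMol v2 was trained to match ωB97M-V in def2-TZVPD.

What does the bond itself do at the top? C3-N1 is 1.44 Å in the transition state, against 1.35 Å in the form it leaves and 1.37 Å in the form it reaches. For the axis at the transition state the guess, 1.44 Å, equals what was computed. A glance at the angles comes next. At the transition state the angle sum at N1 comes to about 335°; it is 360° in the form it leaves and 355° in the form it reaches. The carbonyl and its neighbour get a look too. C3-O2 runs from 1.22 Å in the form it leaves to 1.20 Å at the saddle and to 1.22 Å in the form it reaches. C3-C6 is 1.54 Å in the form it leaves, 1.53 Å at the saddle and 1.55 Å in the form it reaches. Now follow the turning. C4-N1 turns as well on the way. In the form it leaves the torsion angle O2-C3-N1-H1 is about -175°, at the saddle point 77°, in the form it reaches about 0°. The torsion O2-C3-N1-C4 is about 0° in the form it leaves, -51° in the transition structure and about -155° in the form it reaches. At the saddle point C4 and H1 straddle the carbonyl plane and lean toward O2. A loose end goes in these notes for later. Just one of the two paths over the top was followed.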